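The reactant `C[C:4]1=[CH:9][C@@H:1](c2cccnc2)[O:2]1` carries a methyl group on C4, a hydrogen on C9, and on C1 both a hydrogen and a pyridine ring. That pyridine ring is joined through a ring carbon, with one further carbon between that point of attachment and the ring nitrogen. The product is `C[C:4](/[CH:9]=[CH:1]/c1cccnc1)=[O:2]`. As drawn, from left to right, this step is a four-electron ring opening of a 2H-oxete.

What does the ring of the reactant look like? It has four atoms: O2, C1, C9 and C4, in that order around the ring. O2 is bonded to both C1 and C4. C4 and C9 share the one double bond of the ring. C1 is the saturated ring carbon, and it is drawn as a stereocentre with a defined configuration.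

Which bond is lost? O2-C1 breaks, and the ring opens there. The drawn structures show no new connection between atoms. The methyl group stays on C4, the hydrogen stays on C9, and the hydrogen and the pyridine ring stay on C1.

What happens to the bonds that remain? O2-C4 rises to a double bond. C9-C1 rises to a double bond. C4-C9 drops to a single bond.

What is new in the product? It is an open chain with a ketone at C4, where O2 is now the carbonyl oxygen beside the methyl group. C1 is now an alkene carbon bearing its hydrogen and the pyridine ring, and the new alkene is drawn trans.

Gas phase, electronic energies, barriers from the reactant at its lowest located minimum; the geometries come from B3LYP-D3(BJ)/def2-SVP.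

This step's barrier reads 18.5 kcal/mol at B3LYP/def2-SVP and 18.4 kcal/mol at B3LYP-D3(BJ)/def2-SVP, a move by -0.1 kcal/mol. For that change the class's median is -0.5 kcal/mol over 206 steps computed alike; eight of ten lie between -0.9 kcal/mol and 0.0 kcal/mol; this step lies inside that span. The class's median move, -0.5 kcal/mol, is small: what counts on a next step of this class computed alike is the allowance: the barrier at B3LYP/def2-SVP with the median added came within 0.5 kcal/mol of the barrier at B3LYP-D3(BJ)/def2-SVP in eight of ten or more of these steps. For this step too the sum came within the allowance: 18.0 kcal/mol, 0.4 kcal/mol from its barrier at B3LYP-D3(BJ)/def2-SVP.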